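What does the barrier of one step come to in two kinds of calculation on the same geometries, where does the gap between them stand among the step's like, and what is to be allowed for on a next step? In `C[C:7](=O)[CH:8](C[C:1](O)=[O:9])[OH:5]>>C[C:7](=O)[C:1](O)(C[CH:8]=[O:5])[OH:9]`, the reactant has a hydroxyl group on C8, a ketone carbon C7 bonded to C8, and a carboxylic acid carbon C1 joined to C8 through one methylene group. In this step, as in every member of its class, a carbon-carbon bond forms, a hydrogen-oxygen bond forms, a carbon-carbon bond breaks, a hydrogen-oxygen bond breaks, a carbon-oxygen single bond becomes a double bond and a carbon-oxygen double bond becomes a single bond; the members are steps that start from one molecule, all from two public data sets and recomputed here. Of a structure only the changing bonds, and which of them have an atom in common, decide on membership; 10 non-hydrogen atoms is the largest member's size. C7 bears a methyl group beside its ketone oxygen, making an acetyl unit, and C8 bears one hydrogen. C1 bears a hydroxyl group beside its carbonyl oxygen O9, and H5 is the hydroxyl hydrogen on O5. C7-C8 breaks and C1-C7 forms, which takes the acetyl unit from C8 to C1. In the same step O5-H5 breaks and O9-H5 forms, which takes H5 from O5 to O9. C8-O5 rises to a double bond and C1-O9 drops to a single bond. The six atoms C1, C7, C8, O5, H5 and O9 form the ring of reacting atoms at the saddle point. In the product `C[C:7](=O)[C:1](O)([OH:9])C[CH:8]=[O:5]`, C1 now bears two hydroxyl groups and the acetyl unit, and C8 is an aldehyde carbon. Barriers from the minimum at the reactant end of the path, in electronic energy, in the gas phase, on geometries optimised at B3LYP-D3(BJ)/def2-SVP. This step's barrier reads 71.3 kcal/mol at B3LYP/def2-SVP and 69.8 kcal/mol at B3LYP-D3(BJ)/def2-SVP, a move by -1.5 kcal/mol. In its class, 178 steps computed alike, the same change comes to -0.9 kcal/mol in the median and to between -1.9 kcal/mol and 0.0 kcal/mol in eight of ten: this step lies inside that span. Here the allowance outweighs the class's median move, -0.9 kcal/mol; take the barrier at B3LYP/def2-SVP of a next step computed alike and add the median of its class; the barrier at B3LYP-D3(BJ)/def2-SVP should lie within 1.0 kcal/mol of that: of the steps counted, eight of ten or more bear that out. This step's own two misses: 1.5 kcal/mol with nothing added, 0.6 kcal/mol with the median added (70.4 kcal/mol against 69.8 kcal/mol); the second is within the allowance. The 178 steps counted include this step.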